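Which bonds have to be made and broken in `COc1ccc([C:4](=[O:2])[CH2:3][B:9](C)C)cc1>>COc1ccc([C:4]([O:2][B:9](C)C)=[CH2:3])cc1`, and what does the barrier of this step say for a next step of its class? As drawn, from left to right, this step is a 1,3-shift of boron from carbon to oxygen in an alpha-boryl ketone. The bond to be made is B9-O2, which forms between the boron and the carbonyl oxygen. The bond to be broken is B9-C3, which breaks between the boron and the methylene carbon. Two further bonds change in the same step: C3-C4 rises to a double bond, and C4-O2 drops to a single bond.

The reactant `COc1ccc([C:4](=[O:2])[CH2:3][B:9](C)C)cc1` is a neutral ketone with no formal charge on any atom. Its carbonyl carbon C4 has three neighbours: O2 through a double bond, C3 through a single bond, and a benzene ring through a single bond. That ring bears a methoxy group para to the carbonyl group. C3 is a methylene carbon, bonded to two hydrogens, to C4 and to B9. B9 has three neighbours: C3 and two methyl groups. O2 has C4 as its one neighbour. The reacting atoms form an open chain, with B9 at one end, O2 at the other, and C3 and C4 between them. The two methyl groups remain on the boron, and the aryl group remains on C4.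

The product `[CH2:3]=[C:4]([O:2][B:9](C)C)c1ccc(OC)cc1` is a single molecule again, and its new bonds are the B9-O2 single bond and the C3-C4 double bond. O2 now links C4 to the boron, and C3 is a terminal methylene carbon that bears two hydrogens.

Counted from the reactant at its lowest located minimum: electronic energies, gas phase, geometries from B3LYP-D3(BJ)/def2-SVP throughout. +0.7 kcal/mol: by so much this step's barrier moves from M06-2X/def2-TZVP, 6.8 kcal/mol, to ωB97M-V/def2-TZVP, 7.5 kcal/mol. That move has a median of +0.5 kcal/mol in its class (41 steps computed alike) and runs from +0.1 kcal/mol to +1.0 kcal/mol in eight of ten: this step lies inside that span. The class's median move, +0.5 kcal/mol, is small: what counts on a next step of this class computed alike is the allowance: the barrier at M06-2X/def2-TZVP with the median added came within 0.5 kcal/mol of the barrier at ωB97M-V/def2-TZVP in eight of ten or more of these steps. For this step too the sum came within the allowance: 7.3 kcal/mol, 0.2 kcal/mol from its barrier at ωB97M-V/def2-TZVP; taken as it is, the barrier at M06-2X/def2-TZVP misses that at ωB97M-V/def2-TZVP by 0.7 kcal/mol; this step is one of the 41 steps counted.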